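Start with the drawing, and read off which groups sit on the reacting atoms: `C/[N:5]=[C:1](\N)[O:9][C:4](C)(C)C>>C[N:5]([C:1](N)=[O:9])[C:4](C)(C)C`. A carbon-nitrogen bond forms, a carbon-oxygen bond breaks, a carbon-oxygen single bond becomes a double bond and a carbon-nitrogen double bond becomes a single bond: this step and the other members of its class, steps that start from one molecule, taken from two public data sets and computed anew, share this pattern of bonds. Membership goes by the changing bonds and by which of them share an atom, not by what else the molecule bears; the largest member has 9 non-hydrogen atoms.

What do you have on the left? An isourea: C1 carries an amino group, O9 and, by a double bond, N5. What sits on N5? A methyl group. What sits on O9? C4, the quaternary carbon of a tert-butyl group, which bears three methyl groups. The reactant is one molecule with no ring in it. Now the changes between the labelled atoms. C4-O9 breaks and C4-N5 forms: the tert-butyl group passes from O9 to N5. C1-O9 rises to a double bond and C1-N5 drops to a single bond. Where do you find these reacting atoms at the saddle point? C1, N5, C4 and O9 form a ring of four atoms there. What is new on the right? A urea: C1 is a carbonyl carbon with O9 as its oxygen, and N5 now bears the tert-butyl group beside its methyl group and C1.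

Both barriers are electronic energies in the gas phase, counted from the minimum at the reactant end of the path, on geometries from B3LYP-D3(BJ)/def2-SVP. From B3LYP-D3(BJ)/def2-SVP to ωB97M-V/def2-TZVP this step's barrier goes from 50.1 kcal/mol to 53.7 kcal/mol: by +3.6 kcal/mol. That move has a median of +1.5 kcal/mol in its class (50 steps computed alike) and runs from +0.1 kcal/mol to +4.7 kcal/mol in eight of ten: this step lies inside that span. A median move of +1.5 kcal/mol is less than the scatter around it: the allowance counts for more than the median; take the barrier at B3LYP-D3(BJ)/def2-SVP of a next step computed alike and add the median of its class; the barrier at ωB97M-V/def2-TZVP should lie within 3.2 kcal/mol of that: of the steps counted, eight of ten or more bear that out. With nothing added this step's barriers at B3LYP-D3(BJ)/def2-SVP and at ωB97M-V/def2-TZVP lie 3.6 kcal/mol apart; once the median is added the distance is 2.1 kcal/mol (the sum: 51.6 kcal/mol): within the allowance. This step is one of the 50 steps counted.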